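Look at the step and tell me, by atom labels, which bonds have to be made and which have to be broken: `[N-:1]=[N+:2]=[O:7].CC(=O)OC[C:5]#[C:8]C>>CC(=O)OC[c:5]1[n:1][n:2][o:7][c:8]1C`. The step drawn here, read from left to right, is a 1,3-dipolar cycloaddition of nitrous oxide to an alkyne.

Which bonds are new on the product side? Two form, O7-C8 and N1-C5. Which are gone? None breaks. C8-C5 is a triple bond in the alkyne and a ring bond in the product, and O7-N2 and N2-N1, both drawn double in nitrous oxide, are ring bonds there as well.

What are you looking at on the left? Nitrous oxide is a chain of three atoms, N1, N2 and O7, with a formal positive charge on N2 and a formal negative charge on N1. The other reactant is an alkyne and an acetate ester in one molecule: C8 carries a methyl group, and C5 carries a methylene group bonded to the ester oxygen. And on the right? There is one molecule, an oxadiazole with no formal charges, whose five-membered ring holds C5, N1, N2, O7 and C8. In that ring the methyl group stands on C8, beside O7, and the methylene group with its acetate stands on C5, beside N1.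

A reaction energy is the difference between the separate, relaxed molecules of the two sides; the energies are electronic, in the gas phase; the geometries come from B3LYP-D3(BJ)/def2-SVP and stay the same at both levels. For this step the calculation gives a reaction energy of -48.8 kcal/mol at B3LYP-D3(BJ)/def2-SVP and of -42.6 kcal/mol at B3LYP-D3(BJ)/def2-TZVP, a shift of +6.2 kcal/mol. Over 119 counted steps of this class, the shift has a median of +5.8 kcal/mol, eight of ten from +5.3 kcal/mol to +6.3 kcal/mol; this step, one of those counted, lies inside that span. Given a further step of the class, the estimate of the reaction energy at B3LYP-D3(BJ)/def2-TZVP is the value at B3LYP-D3(BJ)/def2-SVP plus 5.8 kcal/mol, allowing 0.5 kcal/mol, as far as that span reaches from the median; what the margin covers is the shift's spread among the counted steps, not the error of either level. Worked on this step, -48.8 kcal/mol plus 5.8 kcal/mol makes -43.0 kcal/mol; the calculation at B3LYP-D3(BJ)/def2-TZVP has -42.6 kcal/mol, a gap of 0.4 kcal/mol, inside the margin; without the median shift the two values lie 6.2 kcal/mol apart.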